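`C[N:7]=[CH2:3].N[NH:8][NH:2]O`

The bonds that change in this hydrogen transfer lie in a ring of six reacting atoms at the transition state: C3, N7, H8, N8, N2 and H2. The ring is assembled from two molecules. One partner is `C=NC`, written with labels as `C[N:7]=[CH2:3]`, whose methylene carbon C3 is doubly bonded to N7, and N7 bears a methyl group. The other is `NNNO`, with labels `N[NH:8][NH:2]O`, a chain in which the neighbouring nitrogens N8 and N2 each carry one hydrogen, H8 on N8 and H2 on N2; N8 also bears an amino group and N2 a hydroxyl group.

The products fix what has to happen. In `C[NH:7][CH3:3]` both hydrogens have arrived on the former imine, and in `N/[N:8]=[N:2]\O` the two nitrogens that gave them up are joined by a double bond. Two bonds form, C3-H2 and N7-H8. Two bonds break, H2-N2 and H8-N8. Within the ring, C3-N7 drops to a single bond and N2-N8 rises to a double bond.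

The drawn structures leave several matters open. Where on the path does the transition state lie? Do the four bonds to hydrogen change in one stage or in more? At the saddle point, which of the two transfers has come further? And how high is the barrier?

Two conventions are needed for the discussion. For the energies, unless something else is named, an energy here is an electronic energy at B3LYP-D3(BJ)/def2-SVP in the gas phase, and a barrier is counted from the complex of the two partners. For the bonding, by bond order is meant the Wiberg bond order in the IAO basis, by charge the IAO charge.

The place to begin is the reactant end of the path, where the distances from H8 to N7 and from H2 to C3 show how the two hydrogens stand relative to their destinations: 2% into the stretch of the path in which the bonds change, the electronic energy at B3LYP-D3(BJ)/def2-SVP in the gas phase stands at 19.3 kcal/mol above the complex of the two partners; C3-H2 is 1.99 Å long (bond order 0.04), N7-H8 is 1.63 Å long (0.13), H2-N2 is 1.03 Å long (0.87), H8-N8 is 1.04 Å long (0.78).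

On the shape of the path, along the path the bonds change in one stage. As for the location of the saddle point, the transition state lies at 49% of the stretch of the path in which the bonds change, and judged by how far the bond changes have come, the transition state is central.

The two transfers can be set against each other at that point. In the optimised saddle-point structure, N7-H8 is further along than C3-H2 at the transition state, and at the transition state, H8-N8 is further along than H2-N2. The calculation settles this comparison for the transition state alone.

Beyond the saddle point, what there is to look at is the state of the two new bonds on the amine side and of the contacts that H8 and H2 still keep with N8 and N2: 75% into the stretch of the path in which the bonds change, the electronic energy at B3LYP-D3(BJ)/def2-SVP in the gas phase stands at 10.5 kcal/mol above the complex of the two partners; C3-H2 is 1.11 Å long (bond order 0.81), N7-H8 is 1.02 Å long (0.81), H2-N2 is 1.63 Å long (0.13), H8-N8 is 1.65 Å long (0.11).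

There remains the height of the climb. The path's own level yields a 36.6 kcal/mol barrier in electronic energy above the complex of the two partners at B3LYP-D3(BJ)/def2-SVP in the gas phase. A single-point evaluation on the same geometries returns a 48.8 kcal/mol barrier in electronic energy above the complex of the two partners at ωB97M-V/def2-TZVP//B3LYP-D3(BJ)/def2-SVP in the gas phase.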